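Notes to self on a pair of fragmentations. Start with what is drawn. The hydrogen member is `[H]/[N:9]=[CH:7]\[C:1](=C)[CH2:8][NH2:6]`, the vinyl member `[H]/[N:9]=[C:7](/C=C)[C:1](=C)[CH2:8][NH2:6]`. In both, an aminomethyl arm (C8 bearing N6) hangs on C1, C1 also carries a terminal methylene group, and C1 is joined to the imine carbon C7, which is double-bonded to N9. The one thing that varies is the group on C7: a hydrogen or a vinyl group. C7 itself forms and breaks no bond, but it sits between C1 and N9, each of which does. H6 leaves N6, that is, N6-H6 breaks, N9-H6 forms, and C8-C1 breaks. The reacting atoms form a ring of six at the transition state. The products are `C=N` and an aminoallene, `C=C=CN` or `C=C=C(N)C=C`.

What would one expect from the structures alone? The forecaster reasoned that a vinyl group on C7 would delocalize whatever partial character builds up there at the transition state. It thought that the same conjugation would already be present in the reactant, so that part of the benefit should cancel. The forecaster also expected the vinyl group to make N9 a somewhat better acceptor for H6. The forecaster expected the vinyl member to have the lower barrier, and the margin was expected to stay small.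

For the energies, what follows is electronic energy at ωB97M-V/def2-TZVP on geometries from B3LYP-D3(BJ)/def2-SVP in the gas phase wherever nothing else is named, with each barrier counted from the minimum at the reactant end of the path. On the ordering, the blind forecast that the vinyl member would have the lower barrier holds: the barrier in electronic energy above the minimum at the reactant end of the path at ωB97M-V/def2-TZVP//B3LYP-D3(BJ)/def2-SVP in the gas phase for the hydrogen member, 64.7 kcal/mol, is higher than that for the vinyl member, 61.5 kcal/mol. As to the size of the difference: the blind forecast of 1.5 kcal/mol for the gap by which the vinyl member would lie below the other, both barriers taken in electronic energy above the minimum at the reactant end of the path at ωB97M-V/def2-TZVP//B3LYP-D3(BJ)/def2-SVP in the gas phase, came out 1.7 kcal/mol too small, which counts as a hit. Going from one member to the other, the barrier in electronic energy above the minimum at the reactant end of the path at ωB97M-V/def2-TZVP//B3LYP-D3(BJ)/def2-SVP in the gas phase of the vinyl member lies 3.2 kcal/mol below that of the hydrogen member. Where the step ends: the reaction energy in electronic energy between the minima at the two ends of the path at ωB97M-V/def2-TZVP//B3LYP-D3(BJ)/def2-SVP in the gas phase for the hydrogen member, 34.4 kcal/mol, and that for the vinyl member, 34.7 kcal/mol, are about the same.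

Now the two transition states, bond by bond; by bond order is meant the Wiberg bond order in the IAO basis, at B3LYP-D3(BJ)/def2-SVP. N9 is the direct neighbour of C7. For the bond it makes to H6, N9-H6 at the transition state of the hydrogen member, 1.29 Å, is longer than that bond at the transition state of the vinyl member, 1.22 Å, and the share of its change in bond order that N9-H6 has made at the transition state of the vinyl member, 60%, is larger than that at the transition state of the hydrogen member, 47%. C1 is the other neighbour of C7. For the carbon-carbon bond there, C8-C1 at the transition state of the vinyl member, 2.15 Å, is shorter than that bond at the transition state of the hydrogen member, 2.28 Å, and the share of its change in bond order that C8-C1 has made at the transition state of the hydrogen member, 69%, is larger than that at the transition state of the vinyl member, 62%. The other end of the hydrogen transfer is N6, where the share of its change in bond order that N6-H6 has made at the transition state of the hydrogen member, 50%, is smaller than that at the transition state of the vinyl member, 63%.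

Within each member: at the transition state of the hydrogen member, N6-H6 is less advanced than C8-C1, and the transition state of the hydrogen member is central. In the other one, N9-H6, N6-H6 and C8-C1 are about equally far along at the transition state of the vinyl member, and the transition state of the vinyl member is late.

Which distance at the transition state goes with the barrier in this pair? In this pair the lower barrier in electronic energy above the minimum at the reactant end of the path at ωB97M-V/def2-TZVP//B3LYP-D3(BJ)/def2-SVP in the gas phase goes with the longer N6-H6 distance at the transition state.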